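Two bonds change in `c1(C2CC[N:7](CC(=O)Nc3cc(ccc3)C)CC2)ccc(O)cn1.C[CH2:3][Br:8]>>Cc1cccc(NC(=O)C[N@+:7]2([CH2:3]C)CC[C@H](c3ccc(O)cn3)CC2)c1.[Br-:8]`. N7-C3 forms. C3-Br8 breaks. I read the rest off the structures. N7 carries three carbons in the substrate. In the product it carries four and a formal positive charge. C3 holds Br8 in the bromoethane, and in the product Br8 stands alone as bromide. As drawn, the step is a halide displacement at carbon by a tertiary amine.

I have one saddle point to think about. How high is its barrier? What happens to that number when the kind of energy changes? From where do I count it?

I commit to one convention: barriers count from the isolated molecules, as gas-phase electronic energy, unless noted. A neural network potential named OrbMol v2 yielded the energies and coordinates. The step faces a 27.8 kcal/mol barrier, in electronic energy, above the separate molecules. One initial conformer stands behind the barrier.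

Now I keep the saddle point and change the kind of energy. The treatment of low modes after Grimme gives each vibration an entropy between that of a harmonic oscillator and that of a free rotor, closer to the rotor the softer the vibration, while zero-point energy and enthalpy stay harmonic. The next figure for this step is a 42.6 kcal/mol barrier, in free energy (298 K and 1 atm, low modes treated after Grimme), above the separate molecules. The barrier from the isolated molecules goes up by 14.8 kcal/mol as free energy takes the place of electronic energy.

Now the count itself. Two molecules give me two choices: the partners apart, or the partners gathered in one minimum before the saddle point. I take the second choice. It gives a 35.3 kcal/mol barrier, in electronic energy, above the partners' complex. From the two partners' complex the electronic barrier is 7.5 kcal/mol higher than from the separate molecules. The final figure I place is a 36.7 kcal/mol barrier, in free energy, above the complex of the two partners. The potential was fitted to ωB97M-V with def2-TZVPD.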